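The ring to watch has six atoms, and it exists at the saddle point of this reaction: `C[CH2:2][CH2:8][OH:7].N/[N:4]=[CH:9]\O>>[O:7]=[CH2:8].C[CH2:2][CH:9](O)[NH:4]N`. Go round it with me: C2, C9, N4, H7, O7, C8, and back to C2.

What changes along that ring? Every link in it, as you can check from the labels. Two bonds form: C2-C9 is a new bond, and so is H7-N4. Two bonds break: C8-C2 and O7-H7. The remaining two links change in order: C8-O7 rises to a double bond, and C9-N4 drops to a single bond. Now read the same thing as a chemist. The ethyl group, attached through C2, leaves C8 and ends on C9, and H7 passes from O7 to N4.

Where does the geometry of all this come from? The saddle point and the minima on both sides were optimised at B3LYP-D3(BJ)/def2-SVP. Every other level you meet in this case is a single point on those geometries.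

Here are the questions for you. What does going to M06-2X/def2-TZVP do to the barrier? What does going to ωB97M-V/def2-TZVP do to it? And how high is the barrier at each level? You need one convention before any energy: the level is B3LYP-D3(BJ)/def2-SVP in the gas phase and the energies are given in electronic energy, unless something else is named; a barrier is counted from the separated molecules.

Take the shifts now, beginning with M06-2X/def2-TZVP. Set against B3LYP-D3(BJ)/def2-SVP, M06-2X/def2-TZVP//B3LYP-D3(BJ)/def2-SVP raises the barrier, counted from the separated molecules, by 9.6 kcal/mol, both in electronic energy in the gas phase. Now the second single-point level. Set against B3LYP-D3(BJ)/def2-SVP, ωB97M-V/def2-TZVP//B3LYP-D3(BJ)/def2-SVP raises the barrier, counted from the separated molecules, by 9.9 kcal/mol, both in electronic energy in the gas phase.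

With the shifts in hand, what are the barriers themselves? The barrier in electronic energy above the separated molecules in the gas phase, always with the saddle point and the minima on both sides as optimised at B3LYP-D3(BJ)/def2-SVP, comes to 67.9 kcal/mol at B3LYP-D3(BJ)/def2-SVP, 77.5 kcal/mol at M06-2X/def2-TZVP and 77.8 kcal/mol at ωB97M-V/def2-TZVP.

What about the two sides of the reaction? Begin again at the level of the geometry, where the calculation arrives at a 10.1 kcal/mol reaction energy in electronic energy between the separate, relaxed molecules of the two sides at B3LYP-D3(BJ)/def2-SVP in the gas phase. The next single point yields a 9.5 kcal/mol reaction energy in electronic energy between the separate, relaxed molecules of the two sides at M06-2X/def2-TZVP//B3LYP-D3(BJ)/def2-SVP in the gas phase. The remaining one comes out with an 8.9 kcal/mol reaction energy in electronic energy between the separate, relaxed molecules of the two sides at ωB97M-V/def2-TZVP//B3LYP-D3(BJ)/def2-SVP in the gas phase.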